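Which bonds are new and which are gone when a nitrile oxide bearing an acetyl group adds to cyclohexanethione, and between which atoms? In `CC(=O)[C:6]#[N+:4][O-:8]` the acetyl group sits directly on C6, the carbon end of the chain C6, N4, O8; C6 is triple-bonded to N4, N4 carries a formal positive charge and O8 a formal negative one. In `C1CC[C:9](=[S:5])CC1` C9 is a member of a six-membered carbocycle, with two ring methylene groups as neighbours, and S5 is double-bonded to C9 and bears nothing else. Drawn whole, the step is `CC(=O)[C:6]#[N+:4][O-:8].C1CC[C:9](=[S:5])CC1>>CC(=O)[C:6]1=[N:4][O:8][C:9]2(CCCCC2)[S:5]1`. The step drawn here, read from left to right, is a 1,3-dipolar cycloaddition of a nitrile oxide to a thiocarbonyl group. The product `CC(=O)[C:6]1=[N:4][O:8][C:9]2(CCCCC2)[S:5]1` is one neutral spiro compound, in which a ring of five atoms, C6, N4, O8, C9 and S5, shares C9 with the carbocycle. Two bonds are new: C6-S5 joins the carbon end of the nitrile oxide to the sulfur, and O8-C9 joins its oxygen to the thiocarbonyl carbon. S5-C9 drops to a single bond. C6-N4 is triple on the left and double on the right, and the formal charges on N4 and O8 are gone. Every atom of both reactants stands in the product, and no bond is gone outright. C9 now bears O8 and S5 beside its two ring methylene groups. The two levels differ in how the energy is computed, not in the structures: the geometries are those of B3LYP-D3(BJ)/def2-SVP; the comparison is of electronic energies in the gas phase; by reaction energy is meant the difference between the separate, relaxed molecules of the two sides. The reaction energy of this step is -45.1 kcal/mol at B3LYP-D3(BJ)/def2-SVP, -52.4 kcal/mol at ωB97M-V/def2-TZVP, a shift of -7.3 kcal/mol. Within the class, over 71 counted steps, the median shift is -7.5 kcal/mol, with eight of ten between -9.4 kcal/mol and -6.5 kcal/mol; this step is among those counted and lies inside that span. With a further step of this class in hand, take 7.5 kcal/mol off its reaction energy at B3LYP-D3(BJ)/def2-SVP to estimate the one at ωB97M-V/def2-TZVP, with a margin of 1.9 kcal/mol (how far that span reaches from its median); the margin is on the shift between the two levels alone, not on how accurate either level is. This step by the rule: -45.1 kcal/mol less 7.5 kcal/mol comes to -52.6 kcal/mol; at ωB97M-V/def2-TZVP the calculation gives -52.4 kcal/mol, 0.2 kcal/mol away, inside the margin.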